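`COc1ccc([C:3]2=[CH:8][C@H:7](C)[S:1](=O)(=O)[CH2:5]2)cc1>>COc1ccc([C:3](/[CH:8]=[CH:7]/C)=[CH2:5])cc1.O=[S:1]=O`

`C[C@H:7]1[CH:8]=[C:3](C2CCC2)[CH2:5][S:1]1(=O)=O>>C/[CH:7]=[CH:8]/[C:3](C1CCC1)=[CH2:5].O=[S:1]=O`

The pair shown is made of two reactions of a single class: from left to right as drawn, a cheletropic loss of sulfur dioxide from a 3-sulfolene to a diene each time.

One group separates the two structures: the 4-methoxyphenyl member carries a 4-methoxyphenyl group where the cyclobutyl member carries a cyclobutyl group. On the left-hand side of each reaction stands a single molecule, a five-membered ring with one sulfur atom in it, and that sulfur carries two oxygens. Going round the ring from S1 one meets C5, a methylene carbon, then C3, then C8, then C7, which bears a methyl group and is bonded to S1; C3 and C8 share the ring's double bond. On the right-hand side stand two molecules: sulfur dioxide, which is S1 with its two oxygens, and an open-chain diene with the carbon chain C5, C3, C8, C7. What changes is the same in both reactions. C7-S1 and C5-S1 break; neither carbon keeps a bond to sulfur. C3-C5 rises to a double bond, C7-C8 rises to a double bond, and C8-C3 drops to a single bond. The changed group sits on C3 on both sides, directly on an atom whose bonds change. On the left-hand side C3 is a ring atom, next to C5, which holds one of the two bonds to sulfur; on the right-hand side it is the inner diene carbon that joins C5 and C8, and the group stands on it as a branch of the chain.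

One definition serves both members: right-hand side less left-hand side, taken between the separate, relaxed molecules of the two sides; the structures of reactants and products were optimised once, at B3LYP-D3(BJ)/def2-SVP, and their harmonic frequencies come from that level too; two reaction energies within 1.0 kcal/mol of each other are too close to call; otherwise the more negative one is named as the lower; only the kind of energy changes; level and medium stay B3LYP-D3(BJ)/def2-SVP and the gas phase; the zero-point-corrected energy of a molecule is its electronic energy together with what its harmonic vibrations hold at absolute zero. In electronic energy the 4-methoxyphenyl member shows a reaction energy of 11.1 kcal/mol, the cyclobutyl member one of 10.0 kcal/mol; the two differ by 1.1 kcal/mol, with the cyclobutyl member the lower. Taken in the zero-point-corrected energy, the reaction energy is 7.3 kcal/mol in the 4-methoxyphenyl member's case and 6.3 kcal/mol in the cyclobutyl member's, 1.0 kcal/mol from each other: no lower member is named. Subtracting the 4-methoxyphenyl member's reaction energy from the cyclobutyl member's gives the energy of a formal exchange: the cyclobutyl member's reaction forwards, the 4-methoxyphenyl member's backwards. The 4-methoxyphenyl member's reaction energy shifts by -3.8 kcal/mol between electronic energy and the zero-point-corrected energy; the cyclobutyl member's shifts by -3.7 kcal/mol; the difference between the two changes by 0.1 kcal/mol, from -1.1 kcal/mol to -1.0 kcal/mol. The count for this class covers 365 pairs built from 285 reactions: 0.1 kcal/mol is the median size of a difference's change, 3.4 kcal/mol that of a reaction energy's shift; in eight pairs out of ten the change is 0.3 kcal/mol or less; for the 269 pairs that can be ranked in electronic energy, the ranking in the zero-point-corrected energy is the same in 264, reversed in none and too close to call in 5; that count includes this pair. In the case of one more pair from this class, take the difference as it stands in electronic energy and use that value in the zero-point-corrected energy: eight pairs out of ten stay within 0.3 kcal/mol; of the 269 ranked pairs the ranking survives in 264; for a single reaction energy the median shift is 3.4 kcal/mol, two times the difference's 0.1 kcal/mol or more; the counts compare one setting with the other and give no verdict on the harmonic treatment. The rule, applied to this pair, misses by 0.1 kcal/mol, within the 0.3 kcal/mol allowed; in electronic energy the lower reaction energy belongs to the cyclobutyl member; in the zero-point-corrected energy the call is too close.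

How often such an estimate holds was counted on some computed cases of the class; for further cases it may hold less often.

With the geometries unchanged, a better level, ωB97M-V/def2-TZVP, gives electronic reaction energies of +18.9 kcal/mol for the 4-methoxyphenyl member and +18.8 kcal/mol for the cyclobutyl member. By those values the two reaction energies are too close to rank.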